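For the step `CCO/[CH:3]=[CH:9]/[CH2:1][B:8](C)C>>CCO[C@@H:3]([CH:9]=[CH2:1])[B:8](C)C`, how far apart do the barriers of two kinds of calculation on one set of geometries lie, does this step go with its class, and what should be allowed for on a next step of that class?

B8-C3 has to form and B8-C1 has to break; C1-C9 rises to a double bond and C9-C3 drops to a single bond. The step drawn here, read from left to right, is a 1,3-borotropic shift of an allylboron compound.

The reactant is a neutral open-chain molecule, and its reacting atoms are the three carbons C1, C9 and C3 and the boron atom B8. C1 is a methylene carbon with two hydrogens, bonded to C9 and to B8. B8 has three carbon neighbours: C1 and two methyl groups. C9 and C3 each bear one hydrogen and are joined by the drawn double bond, with C1 and the ethoxy oxygen trans across it. C3 holds the ethoxy group through its oxygen, so the reactant is an enol ether as well as a borane. The drawn reactant has no ring and no stereocentre.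

What is new in the product is the bond from B8 to C3 and the terminal double bond between C1 and C9. C1 is now a methylene end with no bond to boron. C3 bears four different substituents, the boron atom, the ethoxy oxygen, C9 and a hydrogen, and it is drawn as a stereocentre of one configuration.

Geometries from B3LYP-D3(BJ)/def2-SVP; on them electronic energies in the gas phase, barriers from the reactant at its lowest located minimum. From M06-2X/def2-TZVP to ωB97M-V/def2-TZVP this step's barrier goes from 16.5 kcal/mol to 17.7 kcal/mol: by +1.2 kcal/mol. In its class, 87 steps computed alike, the same change comes to +1.6 kcal/mol in the median and to between +1.2 kcal/mol and +1.8 kcal/mol in eight of ten: this step lies at the lower edge of that span. For a next step of this class computed alike: add the class's median to the barrier at M06-2X/def2-TZVP and allow for 0.4 kcal/mol: in eight of ten or more of these steps the sum lay that near the barrier at ωB97M-V/def2-TZVP. For this step too the sum came within the allowance: 18.1 kcal/mol, 0.4 kcal/mol from its barrier at ωB97M-V/def2-TZVP; with nothing added the two barriers lie 1.2 kcal/mol apart; this step is one of the 87 steps counted.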